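The connections stay the same on both sides of the step: every bond in the first drawing stands in the last, every stereocentre keeps its sense, and the two drawings of each molecule read alike. The cases are molecule A, `O=S1([C@H]2N([C:6](=C(COC(=[O:1])C)C1)[C:4](=[O:3])[N:8]1[CH2:2]C[C@H]([CH2:7]1)[OH:5])C(=O)[C@@H]2OC)=O`, and molecule B, `[CH2:10](C1CC1)[C:11]([N:9]1[CH2:12][C@@H](N(C)c2ncnc3c2cc[nH]3)[C@@H](C[CH2:13]1)C)=[O:14]`. The step, each time, is a turn about the bond from carbon to nitrogen of a tertiary amide. In each, a carbonyl carbon carries one oxygen, one carbon substituent and a ring nitrogen, and that nitrogen is flanked by ring methylene carbons: C2 and C7 on N8, C12 and C13 on N9. Both energies and geometries stem from the neural network potential OrbMol v2. What differs at the moving part lies at both ends of the axis. N8 closes a five-membered ring, N9 a six-membered one. C4 bears C6, a ring carbon of a carbon-carbon double bond that also carries the lactam nitrogen, whereas C11 bears C10, a methylene joined to a three-membered ring.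

Gas-phase electronic energy is meant, counted from the starting minimum. The path demands a climb of 24.3 kcal/mol to the saddle point for molecule A. Each barrier comes from one starting conformer only. Counted from the start, the final form of molecule A is 7.8 kcal/mol higher. The ring methylenes mark the passage. C7 and C2 of molecule A trade places: C7 is on the side of O3 in the starting form, C2 in the final form. At the top of the barrier C4-N8 of molecule A comes to 1.43 Å; it is 1.35 Å in the starting form and 1.35 Å in the final form. C6-C4 of molecule A turns as well on the way. The hydroxyl on the five-membered ring gives a further marker: H5 sits on its oxygen, and O1 is the carbonyl oxygen of the acetoxy group hanging from the six-membered ring beside C6. That pair of atoms spans the molecule from one ring system to the other. At the top of the barrier the distance H5···O1 of molecule A comes to 6.7 Å; it is 2.0 Å in the starting form and 4.5 Å in the final form. The potential approximates ωB97M-V with def2-TZVPD.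

The other drawing is read in the same order. Its path carries a 15.0 kcal/mol barrier for molecule B and a return barrier of molecule B of 13.2 kcal/mol. The step of molecule B ends 1.8 kcal/mol above its start. C13 and C12 of molecule B trade places: C13 is on the side of O14 in the starting form, C12 in the final form. Both torsion angles about the axis trace that exchange. The torsion angle O14-C11-N9-C13 of molecule B moves from about 15° through 63° at the top of the barrier to about 180°. At the top of the barrier the torsion angle O14-C11-N9-C12 of molecule B comes to -60°; it is about 165° in the starting form and about -5° in the final form. C11-N9 of molecule B goes from 1.37 Å in the starting form to 1.44 Å at the top of the barrier and to 1.37 Å in the final form. At the top of the barrier the angle sum at N9 of molecule B comes to about 330°; it is 354° in the starting form and 360° in the final form. At the top of the barrier both groups on N9 of molecule B lean toward O14, one on each face of the carbonyl plane. The bonds from C11 to its other partners complete the picture. C11-C10 of molecule B is 1.52 Å in the starting form, 1.50 Å at the top of the barrier and 1.52 Å in the final form. C11-O14 of molecule B moves from 1.22 Å through 1.20 Å at the top of the barrier to 1.22 Å. Each molecule has one located transition state here, and more may exist. A turn about C11-C10 of molecule B comes with the motion. Molecule B passes over a barrier 9.3 kcal/mol lower than that of molecule A. The four-membered lactam, the sulfone and the acetoxy group stand in one drawing; the methyl-bearing six-membered ring, its amino substituent and the fused heteroaromatic rings stand in the other. These molecules differ in more than the groups beside the axis.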